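`C[CH:6]=[N+:1]=[N-:9].COc1cccc(C[C:4]#[CH:8])c1`

Two bonds have to be made in this reaction, C6-C4 and N9-C8: `C[CH:6]=[N+:1]=[N-:9].COc1cccc(C[C:4]#[CH:8])c1>>COc1cccc(C[C:4]2=[CH:8][N:9]=[N:1][C@@H:6]2C)c1`. The step drawn here, read from left to right, is a 1,3-dipolar cycloaddition of a diazo compound to an alkyne.

Take the left side first. The carbon C6 carries a methyl group and one hydrogen, and it is joined to N1, the central nitrogen, which bears the formal plus charge. N9 is the terminal nitrogen and bears the formal minus charge, so C6, N1 and N9 form a chain in that order. In the other partner, C8 is the terminal alkyne carbon, with its hydrogen. C4 is the inner alkyne carbon, tied through a methylene group to a benzene ring that has a methoxy group meta to this side chain.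

Now the right side. C6, N1, N9, C8 and C4 make up a ring of five atoms. C6-N1 drops to a single bond. C4-C8 is a triple bond on the left and a double bond on the right. N1-N9 is drawn double on both sides. C6 keeps its methyl group and C4 keeps its side chain, so these two substituted carbons are neighbours in the ring, while N9 is bonded to C8, the ring carbon with the hydrogen.

Now to the energies. Unless something else is named, barriers are counted from the complex of the two partners and given in electronic energy, in the gas phase, at B3LYP-D3(BJ)/def2-SVP. Charges are IAO charges and bond orders are Wiberg bond orders in the IAO basis.

How far apart are C6 and C4, and N9 and C8, near the start of the stretch? 3% of the way along the stretch of the path in which the bonds change, the electronic energy at B3LYP-D3(BJ)/def2-SVP in the gas phase lies 10.4 kcal/mol above the complex of the two partners; C6-C4 measures 2.64 Å (bond order 0.06), N9-C8 measures 2.59 Å (0.06).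

Where does the transition state lie? The transition state comes at 32% of the stretch of the path in which the bonds change.

How high is the barrier there? In the calculation the climb comes out as a barrier of 18.2 kcal/mol in electronic energy above the complex of the two partners at B3LYP-D3(BJ)/def2-SVP in the gas phase. Beside it stands a barrier of 19.7 kcal/mol in electronic energy above the complex of the two partners at ωB97M-V/def2-TZVP//B3LYP-D3(BJ)/def2-SVP in the gas phase.

How far have the bonds changed at the transition state? Judged by how far the bond changes have come at the transition state, 26% on average (under 40% early, over 60% late), the transition state is early; the per cent of the stretch says where it lies on the way, which is another measure. Along the path the bonds change in one stage.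

What do the same two pairs of atoms show beyond the barrier? 52% of the way along the stretch of the path in which the bonds change, the electronic energy at B3LYP-D3(BJ)/def2-SVP in the gas phase lies 10.3 kcal/mol above the complex of the two partners; C6-C4 measures 2.01 Å (bond order 0.61), N9-C8 measures 2.12 Å (0.53). The path goes on beyond the point at 52% of that stretch: the energy there is still 59.7 kcal/mol above the minimum at the product end of the path. The step has a reaction energy of -49.4 kcal/mol in electronic energy between the minima at the two ends of the path at B3LYP-D3(BJ)/def2-SVP in the gas phase.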